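The forecaster could see the drawn structures, the list of bonds that change, and what was being asked. No energy, no length and no bond order from the calculation was in view.

What do the structures show? The reactant is `CC(N)C(=O)ONC=O`, written with labels as `C[CH:3]([C:9](=O)ON[CH:5]=[O:1])[NH2:6]`. C3 carries a methyl group, the amine nitrogen N6 and the ester carbon C9. The ester oxygen is joined to a nitrogen, and that nitrogen carries the formyl carbon C5 with its oxygen O1. The products are the imine `[H]/N=C\C` and the four-membered ring `O=C1ONC1O`.

Which bonds must change? C3-C9 breaks and N6-H6 breaks. C9-C5 forms and O1-H6 forms. C3-N6 rises to a double bond, and C5-O1 drops to a single bond. The reacting atoms N6, H6, O1, C5, C9 and C3 make a ring of six atoms at the transition state.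

How high did the forecaster put the barrier? The forecaster reasoned that a small ring would have to be built while a hydrogen crosses between two heteroatoms and a carbon-carbon bond is cut. It reasoned that the changes could not be staggered to relieve one another, so the cost should lie above that of ordinary pericyclic hydrogen transfers. The forecaster thought that turning C5 into a tetrahedral centre would cost energy, and that pulling the ester group out of conjugation would cost energy as well.

Where on the path did the forecaster put the transition state? The forecaster assumed that the products would lie high and that the price of the ring would be paid only on closure. From this it expected a late transition state. C3-C9 should then be much stretched, and H6 was expected to be past the midpoint of its crossing from N6 to O1.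

What geometry does the calculation give? The saddle point has C9-C5 at 2.01 Å and O1-H6 at 1.59 Å and C3-C9 at 2.36 Å and N6-H6 at 1.06 Å at the transition state. For reference, the path starts from C3-C9 measuring 1.53 Å at the reactant end of the path and N6-H6 measuring 1.02 Å. It ends with C9-C5 measuring 1.54 Å at the product end of the path and O1-H6 measuring 1.00 Å.

How far has each bond gone? A word on terms comes ahead of the answer: by bond order is meant the Wiberg bond order in the IAO basis, by charge the IAO charge, at B3LYP-D3(BJ)/def2-SVP. For the old carbon-carbon bond, the calculation gives that C3-C9 has covered 76% of the way to its product bond order at the transition state. For the new carbon-carbon bond, C9-C5 has covered 47% of the way to its product bond order. On the hydrogen side, N6-H6 has covered 24% of the way to its product bond order, and O1-H6 has covered 21% of the way to its product bond order. Over the set, the four forming and breaking bonds have made 42% of their change in bond order on average. The calculation also gives a synchronicity of 0.69 at the transition state, and the path has a single stage.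

What is the sequence? Along the path C9-C5 lags behind C3-C9. Along the path N6-H6 lags behind C3-C9, and along the path O1-H6 lags behind C3-C9. The changes are thus more staggered than the forecaster expected.

What of the two bonds whose order shifts? The calculation gives C3-N6 with a bond order of 1.54 at the transition state and C5-O1 with a bond order of 1.52.

How high is the climb? For the energies, what follows is electronic energy at ωB97M-V/def2-TZVP on geometries from B3LYP-D3(BJ)/def2-SVP in the gas phase wherever nothing else is named, with each barrier counted from the minimum at the reactant end of the path. The calculation gives that on this one geometry the barrier in electronic energy above the minimum at the reactant end of the path in the gas phase comes to 60.0 kcal/mol at B3LYP-D3(BJ)/def2-SVP, 65.1 kcal/mol at M06-2X/def2-TZVP and 64.1 kcal/mol at ωB97M-V/def2-TZVP. Across the whole step it gives a reaction energy of 20.3 kcal/mol in electronic energy between the minima at the two ends of the path at ωB97M-V/def2-TZVP//B3LYP-D3(BJ)/def2-SVP in the gas phase.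

Now the verdicts, item by item. On the barrier: the blind forecast of 65.0 kcal/mol for the barrier in electronic energy above the minimum at the reactant end of the path at ωB97M-V/def2-TZVP//B3LYP-D3(BJ)/def2-SVP in the gas phase came out 0.9 kcal/mol too high, which counts as a hit.

On the position of the transition state: the blind forecast that the transition state would be late does not hold: this is a central transition state.

On the old carbon-carbon bond: the blind forecast of 2.15 Å for C3-C9 at the transition state came out 0.21 Å too short.

On the bond from nitrogen to the moving hydrogen: the forecast of 1.35 Å for N6-H6 came out 0.29 Å too long.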